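Step as drawn, starting from the groups around the reacting atoms: `C[C:9]1=[CH:11][CH2:12][CH2:10][CH:5]=[C:4]1c1cccnc1.Cl[C:2]#[CH:13]>>C[c:9]1[cH:11][cH:12][cH:10][cH:5][c:4]1-c1cccnc1.Cl[CH:2]=[CH2:13]`. Partner A is `C[C:9]1=[CH:11][CH2:12][CH2:10][CH:5]=[C:4]1c1cccnc1`, which bears H10, C4, C5, H12, C9, C10, C11 and C12, and partner B is `[CH:13]#[C:2]Cl`, which bears C2 and C13. The six-membered ring of partner A has two neighbouring saturated carbons, C12 and C10, and each carries one of the hydrogens that move: H12 on C12, H10 on C10. Beside them stand C11 and C5, each a ring carbon in a double bond. C9 carries a methyl group and C4 a pyridine ring, so neither substituent sits directly on a carbon that gives up hydrogen. Partner B is small: chlorine on C2, one hydrogen on C13, and the triple bond C13-C2 between them.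

The step drawn here, read from left to right, is a transfer of two hydrogens from a cyclohexadiene to an alkyne, drawn as one step. From the drawing, H12-C13 and H10-C2 form; H12-C12 and C10-H10 break. Chlorine stays on C2, and the ring on the right is a benzene ring bearing the methyl group and the pyridine ring. C13-C2 is drawn triple on the left and double on the right.

Open points. Do the two hydrogens move as one event or one after the other? How far has each bond travelled at the saddle point? Which partner gives up charge? What does the bending cost, and how high is the climb?

Geometry comes next. The starting ring has H12-C12 measuring 1.10 Å at the reactant end of the path and C10-H10 measuring 1.11 Å. The saddle point shows lengths of 1.57 Å for H12-C13 and 1.51 Å for H10-C2 and 1.23 Å for H12-C12 and 1.24 Å for C10-H10 at the transition state. H12-C13 at the transition state, 1.57 Å, is longer than H10-C2, 1.51 Å. On the product side the new bonds have H12-C13 measuring 1.09 Å at the product end of the path and H10-C2 measuring 1.09 Å.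

How far along is all this in terms of bonding? The charges are IAO charges and the bond orders are of Wiberg's kind, in the IAO basis, at B3LYP-D3(BJ)/def2-SVP. On average the four forming and breaking bonds stand at 31% of their change in bond order at the transition state, and the saddle point is early. Now the pairs: along the path C10-H10 and H12-C12 change together, and along the path H10-C2 and H12-C13 change together. For one and the same hydrogen, H12-C12 and H12-C13 are about equally far along at the transition state. Along the path the bonds change in one stage, with a synchronicity of 0.98 at the transition state.

Which way does charge go? Partner A has given up 0.15 e of charge at the transition state, and partner B has taken up 0.15 e of charge at the transition state.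

Now the height of the climb. Here the level is ωB97X-D/def2-TZVP//B3LYP-D3(BJ)/def2-SVP in the gas phase, energies are told in electronic energy and a barrier is measured from the separated molecules, save where something else is named. Level after level on the same structures (the saddle point and the minima on both sides, from B3LYP-D3(BJ)/def2-SVP), the barrier in electronic energy above the separated molecules in the gas phase reads 22.5 kcal/mol at B3LYP-D3(BJ)/def2-SVP, 33.5 kcal/mol at M06-2X/def2-TZVP, 33.3 kcal/mol at ωB97M-V/def2-TZVP, 30.3 kcal/mol at ωB97X-D/6-311+G(d,p) and 31.4 kcal/mol at ωB97X-D/def2-TZVP. Does a continuum medium move it? At B3LYP-D3(BJ)/def2-SVP, in electronic energy, the SMD (solvation model based on density) continuum model of acetonitrile in place of the gas phase moves the barrier, counted from the separated molecules, by 0.1 kcal/mol: the two values count as about the same.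

What does bending each partner into shape cost? The electronic distortion energy of partner A at B3LYP-D3(BJ)/def2-SVP in the gas phase, 21.2 kcal/mol, is larger than that of partner B, 15.2 kcal/mol. Against that stands an electronic interaction energy of -13.8 kcal/mol between the two distorted partners at the transition state at B3LYP-D3(BJ)/def2-SVP in the gas phase.

And where does the step end? The two sides are separated by a -57.4 kcal/mol reaction energy between the separate, relaxed molecules of the two sides, in electronic energy at ωB97X-D/def2-TZVP//B3LYP-D3(BJ)/def2-SVP in the gas phase.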